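What is the barrier of this step, and what does that number depend on? The pyridine `FC(F)(F)c1cccc[n:7]1` carries a trifluoromethyl group on the ring carbon next to N7, and the peracid `[O:8]=[C:9]([O:3][OH:6])C(F)(F)F` carries a trifluoromethyl group on C9, which also bears O8 and O3. O3 is joined to O6, and O6 carries H6. The reaction as drawn is `FC(F)(F)c1cccc[n:7]1.FC(F)(F)[C:9](=[O:8])[O:3][OH:6]>>FC(F)(F)c1cccc[n+:7]1[O-:6].FC(F)(F)[C:9]([OH:8])=[O:3]`. As drawn, from left to right, this step is an oxidation of a pyridine at nitrogen to its N-oxide by a peracid. The new bonds are N7-O6 and H6-O8, while O6-H6 and O6-O3 break.

The forecaster reasoned that the trifluoromethyl group on C9 would make O6 strongly electrophilic and lower the barrier. It reasoned that the group next to N7 would make N7 a poorer nucleophile and would stand beside the attacking lone pair. The forecaster expected a barrier a little above that of a plain pyridine with this peracid. The forecaster reasoned that trading the weak O6-O3 bond and the peracid hydroxyl for a strong nitrogen-oxygen bond and a carboxylic acid hydroxyl should be strongly downhill. It expected the electron-poor ring to temper that release somewhat.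

Here the level is ωB97M-V/def2-TZVP//B3LYP-D3(BJ)/def2-SVP in the gas phase, energies are told in electronic energy and a barrier is measured from the separated molecules, save where something else is named. The calculation places the saddle point at a barrier of 19.0 kcal/mol above the separated molecules, in electronic energy at ωB97M-V/def2-TZVP//B3LYP-D3(BJ)/def2-SVP in the gas phase. The blind forecast of 17.0 kcal/mol for the barrier in electronic energy above the separated molecules at ωB97M-V/def2-TZVP//B3LYP-D3(BJ)/def2-SVP in the gas phase lies 2.0 kcal/mol under the calculated value and counts as a hit.

The second starting point is the complex that the two partners form. From that complex the climb comes to a barrier of 29.7 kcal/mol above the complex of the two partners, in electronic energy at ωB97M-V/def2-TZVP//B3LYP-D3(BJ)/def2-SVP in the gas phase. The two zeros can also be compared at the level of the geometry. Counted from the complex of the two partners the barrier in electronic energy at B3LYP-D3(BJ)/def2-SVP in the gas phase is 15.9 kcal/mol higher than counted from the separated molecules. One caution: in a basis of this size each partner borrows the other's basis functions once the two are close, which lowers the complex and the transition state by a few kcal/mol against the separated molecules (basis-set superposition).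

Next the geometries stay fixed and the level changes. The barrier in electronic energy above the separated molecules in the gas phase, always with the saddle point and the minima on both sides as optimised at B3LYP-D3(BJ)/def2-SVP, comes to 8.2 kcal/mol at B3LYP-D3(BJ)/def2-SVP, 10.9 kcal/mol at B3LYP/6-31G(d), 19.8 kcal/mol at M06-2X/6-311+G(d,p), 22.9 kcal/mol at M06-2X/def2-TZVP and 19.0 kcal/mol at ωB97M-V/def2-TZVP. Taken one at a time, from B3LYP-D3(BJ)/def2-SVP to B3LYP/6-31G(d)//B3LYP-D3(BJ)/def2-SVP the barrier, counted from the separated molecules, rises by 2.7 kcal/mol; both barriers are in electronic energy in the gas phase. In the same way, from B3LYP-D3(BJ)/def2-SVP to M06-2X/6-311+G(d,p)//B3LYP-D3(BJ)/def2-SVP the barrier, counted from the separated molecules, rises by 11.6 kcal/mol; both barriers are in electronic energy in the gas phase. And from B3LYP-D3(BJ)/def2-SVP to M06-2X/def2-TZVP//B3LYP-D3(BJ)/def2-SVP the barrier, counted from the separated molecules, rises by 14.7 kcal/mol; both barriers are in electronic energy in the gas phase.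

Last comes where the step leads. The calculation finds a -20.7 kcal/mol reaction energy between the separate, relaxed molecules of the two sides, in electronic energy at ωB97M-V/def2-TZVP//B3LYP-D3(BJ)/def2-SVP in the gas phase. The blind forecast of -42.0 kcal/mol for the reaction energy in electronic energy between the separate, relaxed molecules of the two sides at ωB97M-V/def2-TZVP//B3LYP-D3(BJ)/def2-SVP in the gas phase lies 21.3 kcal/mol under the calculated value. The path has a -21.9 kcal/mol reaction energy between the minima at the two ends of the path, in electronic energy at ωB97M-V/def2-TZVP//B3LYP-D3(BJ)/def2-SVP in the gas phase. The step has a -24.5 kcal/mol reaction energy between the minima at the two ends of the path, in electronic energy at B3LYP-D3(BJ)/def2-SVP in the gas phase.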